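`C[C:1](=[O:8])[SiH2:3]c1ccncc1`

Which bonds change in the step below, and how high is its barrier? A methyl group and a silyl group sit on the carbonyl carbon C1, and the carbonyl oxygen O8 bears nothing else, in the reaction `C[C:1](=[O:8])[SiH2:3]c1ccncc1>>C[C:1][O:8][SiH2:3]c1ccncc1`. As drawn, from left to right, this step is a 1,2-shift of silicon from carbon to oxygen in an acylsilane. The reactant is `C[C:1](=[O:8])[SiH2:3]c1ccncc1`. C1 carries three groups and no hydrogen: the methyl group, O8 through a double bond and Si3 through a single bond. Si3 carries four groups: C1, two hydrogens and a pyridine ring, joined to it through a ring carbon. That ring has six ring atoms, five carbons and one nitrogen, and the nitrogen stands para to the carbon that bears the silyl group. The reacting atoms make up the chain O8, C1, Si3, with C1 in the middle; O8 and Si3 share no bond in the reactant. Reactant and product hold the same atoms, and every atom in both is drawn without a formal charge. Si3-O8 forms as a new bond, Si3-C1 breaks, and C1-O8 drops to a single bond. The methyl group, the two hydrogens on Si3 and the pyridine ring keep every bond they have as drawn. The product is `C[C:1][O:8][SiH2:3]c1ccncc1`: O8 now bridges C1 and Si3 through two single bonds, Si3 bears O8 in place of C1, and C1 bears only the methyl group and O8, a carbene centre with two bonds and no hydrogen. Both barriers count from the reactant at its lowest located minimum, at B3LYP-D3(BJ)/def2-SVP in the gas phase, with geometries and harmonic frequencies of that level; in this class one molecule passes through the saddle point. Vibrations keep half a quantum each even at absolute zero: the zero-point energy; its change on the way to the saddle point goes into the barrier. The barrier goes from 34.9 kcal/mol in electronic energy to 34.2 kcal/mol with zero-point energy: by -0.7 kcal/mol. In the 81 reactions counted for this class the median correction is -0.7 kcal/mol, four in five from -1.1 kcal/mol to -0.4 kcal/mol. For a further reaction of the class: its electronic barrier less 0.7 kcal/mol, margin 0.4 kcal/mol: enough in at least four of five counted reactions. Here: 34.9 kcal/mol less 0.7 kcal/mol leaves 34.2 kcal/mol, against 34.2 kcal/mol computed: 0.0 kcal/mol apart, inside the margin. This step's electronic barrier is better taken from ωB97M-V/def2-TZVP, which on the same geometries gives 27.1 kcal/mol.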